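`C[S:6]CC1OCCO1.COC(=O)[CH2:7][Cl:5]`

The bonds at stake today are S6-C7 and C7-Cl5, so let us put the whole reaction on the board: `C[S:6]CC1OCCO1.COC(=O)[CH2:7][Cl:5]>>COC(=O)[CH2:7][S@+:6](C)CC1OCCO1.[Cl-:5]`. S6-C7 forms and C7-Cl5 breaks. As drawn, from left to right, this step is a bimolecular alkylation of a sulfide by an alkyl halide to a sulfonium salt.

We look at the left side. S6 carries a methyl group and a methylene group. That methylene group carries a ring of five atoms, three carbons and two oxygens. In the other molecule, C7 is bonded to the carbon of the ester group and to Cl5. On the right, S6 carries three carbon groups and a formal positive charge, and Cl5 stands alone as an anion.

How high is the saddle point between these two ends? And when we quote that height, where do we start counting, and with which method do we take the energies? We settle the convention now: barriers are counted from the separated molecules; unless something else is named they are given in electronic energy, in a conductor-like polarizable continuum model of acetonitrile, at ωB97M-V/def2-TZVP//B3LYP-D3(BJ)/ma-def2-SVP (with p functions on hydrogen); the geometries were optimised in that medium too. On that footing, the calculation finds a barrier in electronic energy above the separated molecules at ωB97M-V/def2-TZVP//B3LYP-D3(BJ)/ma-def2-SVP (with p functions on hydrogen) in a conductor-like polarizable continuum model of acetonitrile that comes to 19.9 kcal/mol.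

Now we move the zero. The two partners also form a complex, and that minimum at the reactant end of the path is a starting point of its own. We keep the same saddle point and write down a barrier in electronic energy above the complex of the two partners at ωB97M-V/def2-TZVP//B3LYP-D3(BJ)/ma-def2-SVP (with p functions on hydrogen) in a conductor-like polarizable continuum model of acetonitrile that comes to 22.5 kcal/mol.

How far apart do the two zeros lie with the method that optimised the structures? Counted from the complex of the two partners the barrier in electronic energy at B3LYP-D3(BJ)/ma-def2-SVP (with p functions on hydrogen) in a conductor-like polarizable continuum model of acetonitrile is 4.0 kcal/mol higher than counted from the separated molecules. Keep basis-set superposition in mind: with a double-zeta basis, partners that sit close use each other's basis functions, so the complex and the saddle point both come out a few kcal/mol too low relative to the separated molecules.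

Next we leave every structure where it stands and change only the method for the energy. The barrier in electronic energy above the separated molecules in a conductor-like polarizable continuum model of acetonitrile, always with the saddle point and the minima on both sides as optimised at B3LYP-D3(BJ)/ma-def2-SVP (with p functions on hydrogen), comes to 10.0 kcal/mol at B3LYP-D3(BJ)/ma-def2-SVP (with p functions on hydrogen), 20.1 kcal/mol at M06-2X/def2-TZVP, 15.7 kcal/mol at PBE0-D3(BJ)/def2-TZVP and 19.9 kcal/mol at ωB97M-V/def2-TZVP.

Three more comparisons come last on our board. Going from the gas phase to a conductor-like polarizable continuum model of dichloromethane at B3LYP-D3(BJ)/ma-def2-SVP (with p functions on hydrogen), both on the geometries optimised in a conductor-like polarizable continuum model of acetonitrile, in electronic energy, lowers the barrier, counted from the separated molecules, by 7.0 kcal/mol. On the same footing, going from the gas phase to a conductor-like polarizable continuum model of acetonitrile at B3LYP-D3(BJ)/ma-def2-SVP (with p functions on hydrogen), both on the geometries optimised in a conductor-like polarizable continuum model of acetonitrile, in electronic energy, lowers the barrier, counted from the separated molecules, by 8.0 kcal/mol. For the third continuum, going from the gas phase to a conductor-like polarizable continuum model of water at B3LYP-D3(BJ)/ma-def2-SVP (with p functions on hydrogen), both on the geometries optimised in a conductor-like polarizable continuum model of acetonitrile, in electronic energy, lowers the barrier, counted from the separated molecules, by 8.2 kcal/mol.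

Where does the step lead, from the minimum at one end of the path to the minimum at the other? The step has a -3.8 kcal/mol reaction energy in electronic energy between the minima at the two ends of the path at B3LYP-D3(BJ)/ma-def2-SVP (with p functions on hydrogen) in a conductor-like polarizable continuum model of acetonitrile. It also has a 0.1 kcal/mol reaction energy in electronic energy between the minima at the two ends of the path at ωB97M-V/def2-TZVP//B3LYP-D3(BJ)/ma-def2-SVP (with p functions on hydrogen) in a conductor-like polarizable continuum model of acetonitrile.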